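`N#CC[C:6]1=[CH:1][C@@H:3](c2ccccc2)[N:8]=[N:2][CH2:9]1>>N#CC[C:6](/[CH:1]=[CH:3]/c1ccccc1)=[CH2:9].[N:8]#[N:2]`

`CCC(=O)[C:6]1=[CH:1][C@@H:3](c2ccccc2)[N:8]=[N:2][CH2:9]1>>CCC(=O)[C:6](/[CH:1]=[CH:3]/c1ccccc1)=[CH2:9].[N:8]#[N:2]`

Taken from left to right as drawn, the one reaction is a retro-Diels-Alder loss of dinitrogen from a 3,6-dihydropyridazine to a diene and so is the other.

Both reactions share one frame. In each, the left-hand side is a single molecule built on a six-membered ring that carries a phenyl group, and the right-hand side is two molecules: dinitrogen and an open-chain diene with that phenyl group at one end. The ring runs from C6 through C1, C3, N8, N2 and C9 back to C6, and the phenyl group stands on C3.

The drawn changes are the same in the cyanomethyl member and the propanoyl member. C3-N8 and C9-N2 are gone on the right-hand side, and the ring with them. N2 and N8 make up the dinitrogen, their bond drawn double on the left and triple on the right. C3-C1 and C6-C9, single on the left, are double on the right, while C1-C6, double on the left, is single on the right.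

The one group that is changed stands on C6: a cyanomethyl group, attached through its methylene carbon, in the cyanomethyl member, and a propanoyl group, attached through its carbonyl carbon, in the propanoyl member. On both sides of each reaction that group sits on C6, an atom whose bonds change and the neighbour of C1 and C9. On the left-hand side C6 is a ring atom; on the right-hand side it is an inner carbon of the diene.

The reaction energies compared are electronic ones, from the single level B3LYP-D3(BJ)/def2-SVP; two reaction energies within 1.0 kcal/mol of each other are too close to call; otherwise the more negative one is named as the lower; the four numbers rest on the structures optimised in the gas phase; a reaction energy is, for both members, the difference between the separate, relaxed molecules of the two sides, left-hand side subtracted from right-hand side.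

The cyanomethyl member's reaction energy in the gas phase amounts to -36.8 kcal/mol, the propanoyl member's to -33.5 kcal/mol; the two differ by 3.3 kcal/mol, with the cyanomethyl member the lower.

The reaction energies in a conductor-like polarizable continuum model of toluene are -35.3 kcal/mol (the cyanomethyl member) and -31.8 kcal/mol (the propanoyl member): a difference of 3.5 kcal/mol, and the cyanomethyl member lies lower.

On paper, the propanoyl member's reaction forwards and the cyanomethyl member's backwards add up to an exchange, whose energy is the propanoyl member's reaction energy less the cyanomethyl member's.

The cyanomethyl member's reaction energy shifts by +1.5 kcal/mol between the gas phase and the conductor-like model of toluene; the propanoyl member's shifts by +1.7 kcal/mol: the difference goes from +3.3 kcal/mol to +3.5 kcal/mol, a change of 0.2 kcal/mol.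

For this class the count runs over 315 pairs, which draw on 253 reactions: this change of medium shifts a reaction energy by 1.7 kcal/mol and the difference within a pair by 0.2 kcal/mol, median sizes; in eight pairs out of ten the difference changes by at most 0.4 kcal/mol; of 240 pairs with a lower member in the gas phase, that member is still the lower in the conductor-like model of toluene in 233, the other one in none, and the call is too close in 7; that count includes this pair.

If the pair is a new one of this class, no correction is applied: the difference in the gas phase is taken over in the conductor-like model of toluene, and eight times out of ten that misses by 0.4 kcal/mol or less; the ranking is kept in 233 of 240 ranked pairs; the 0.2 kcal/mol of a difference compares with 1.7 kcal/mol for a reaction energy on its own: at least double; what is measured is the change of medium, not the error of the continuum model.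

This pair's own difference changes by 0.2 kcal/mol between the two settings, within the rule's 0.4 kcal/mol; in the gas phase as in the conductor-like model of toluene, the lower reaction energy belongs to the cyanomethyl member.

How often such an estimate holds was counted on some computed cases of the class; for further cases it may hold less often.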